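Let us begin with the ring in which the bonds change, and write the step under it: `Cl[C:8]1=[CH:2][CH:5]=[CH:3]C1.C1COC([CH:6]=[O:1])O1>>Cl[C@:8]12C[C@H:3]([CH:5]=[CH:2]1)[C@H:6](C1OCCO1)[O:1]2`. At the transition state that ring holds six atoms, C3, C5, C2, C8, O1 and C6, and the transition state is endo. The step drawn here, read from left to right, is a hetero-Diels-Alder reaction of a diene with a heterodienophile. Reading the drawing, two bonds form, C3-C6 and C8-O1. C6-O1 drops to a single bond, and C3-C5 and C2-C8 each drop to a single bond as well. C5-C2 rises to a double bond. The chlorine stays on C8, and C6 keeps its ring with two oxygen atoms. Between the two sides stands a saddle point, and we want its height. How high is it? Is that one number, or several? What does each choice of energy do to it, and where does the step lead?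

We fix our convention before writing anything down: unless something else is named, an energy here is an electronic energy at ωB97M-V/def2-TZVP on geometries from B3LYP-D3(BJ)/def2-SVP in the gas phase and a barrier is counted from the separated molecules. On that footing, the calculation finds a barrier of 13.2 kcal/mol above the separated molecules, in electronic energy at ωB97M-V/def2-TZVP//B3LYP-D3(BJ)/def2-SVP in the gas phase.

Now we go through the kinds of energy one at a time, and keep the saddle point itself untouched. Beside that entry we write a barrier of 15.4 kcal/mol above the separated molecules, in electronic energy with zero-point energy at ωB97M-V/def2-TZVP//B3LYP-D3(BJ)/def2-SVP in the gas phase. The next line on the board carries a barrier of 14.5 kcal/mol above the separated molecules, in enthalpy at ωB97M-V/def2-TZVP//B3LYP-D3(BJ)/def2-SVP in the gas phase. For the line after that we turn to free energy, with a barrier of 29.4 kcal/mol above the separated molecules, in free energy (harmonic, 1 atm) at ωB97M-V/def2-TZVP//B3LYP-D3(BJ)/def2-SVP in the gas phase.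

The low modes are the next question. The treatment after Grimme gives each vibration an entropy between that of a harmonic oscillator and that of a free rotor, closer to the rotor the softer the vibration, and it leaves zero-point energy and enthalpy harmonic. Treated that way, the saddle point comes to a barrier of 29.7 kcal/mol above the separated molecules, in free energy (low modes after Grimme, 1 atm) at ωB97M-V/def2-TZVP//B3LYP-D3(BJ)/def2-SVP in the gas phase.

One choice remains on the board, the standard state. With harmonic modes, the other standard state brings us to a barrier of 27.5 kcal/mol above the separated molecules, in free energy (harmonic, 1 M) at ωB97M-V/def2-TZVP//B3LYP-D3(BJ)/def2-SVP in the gas phase. With the low modes after Grimme, it brings us to a barrier of 27.8 kcal/mol above the separated molecules, in free energy (low modes after Grimme, 1 M) at ωB97M-V/def2-TZVP//B3LYP-D3(BJ)/def2-SVP in the gas phase.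

Now we leave the saddle point and look at where the step ends. The step has a reaction energy that comes to -12.2 kcal/mol between the minima at the two ends of the path, in electronic energy at ωB97M-V/def2-TZVP//B3LYP-D3(BJ)/def2-SVP in the gas phase. The same step shows a reaction energy that comes to -7.4 kcal/mol between the minima at the two ends of the path, in electronic energy at B3LYP-D3(BJ)/def2-SVP in the gas phase.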